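`C[C:9](N)(O)[C:3](C)(N)[CH2:1][OH:6]`

The ring in which everything happens has four atoms: C9, C3, O6 and C1. In the reactant `C[C:9](N)(O)[C:3](C)(N)[CH2:1][OH:6]` two of its sides are bonds, C9 to C3 and C1 to O6, and so is the diagonal from C3 to C1. C9 carries a methyl, an amino and a hydroxyl group; C3 carries a methyl and an amino group; C1 is a methylene carbon, and O6 is the oxygen of the primary alcohol. In the product `C[C:9](N)(O)[CH2:1][C:3](C)(N)[OH:6]` the methylene carbon stands between C9 and C3, and the hydroxyl oxygen O6 sits on C3. The link between C3 and C1 is present in both drawings. Reading one structure against the other gives four changes: C9-C3 breaks, C1-O6 breaks, C9-C1 forms, and C3-O6 forms. The two substituents on the neighbouring carbons C3 and C1 thus exchange places across the bond that joins them.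

The drawings leave several matters open. Where along the path does the transition state lie? How high is it? Do the four bonds change together or one after the other? What remains to be done at the product end of the stretch in which the bonds change?

Two conventions are needed for what follows. For the bonds, bond orders are Wiberg bond orders in the IAO basis. For the energies, what follows is electronic energy at B3LYP-D3(BJ)/def2-SVP in the gas phase wherever nothing else is named, with each barrier counted from the minimum at the reactant end of the path.

The place to look is the middle of the path, where all four sides of the ring are in question at once and where the two departing contacts can be set beside the two arriving ones. In the calculation, at 50% of the stretch of the path in which the bonds change the electronic energy at B3LYP-D3(BJ)/def2-SVP in the gas phase is 91.2 kcal/mol above the minimum at the reactant end of the path, with C9-C1 at 2.15 Å (bond order 0.35), C3-O6 at 2.36 Å (0.11), C9-C3 at 2.49 Å (0.16), C1-O6 at 1.92 Å (0.39). As to the position of the saddle point, the transition state lies at 51% of the stretch of the path in which the bonds change. By that criterion, judged by how far the bond changes have come, the transition state is central.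

The height of the climb is the next question. The saddle point stands for a 91.3 kcal/mol barrier in electronic energy above the minimum at the reactant end of the path at B3LYP-D3(BJ)/def2-SVP in the gas phase. A single-point evaluation on the same geometry yields a 95.8 kcal/mol barrier in electronic energy above the minimum at the reactant end of the path at ωB97M-V/def2-TZVP//B3LYP-D3(BJ)/def2-SVP in the gas phase.

What is shown about sequence is limited to the pairs for which the calculation supports a statement, and both of these involve the bond from O6 to its new carbon. For the carbon-carbon bond that is given up, along the path C9-C3 changes before C3-O6. For the old carbon-oxygen bond, along the path C1-O6 changes before C3-O6. The computed profile also settles the number of stages: the path has a single stage.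

There remains the product end. The things to inspect there are the new link between C9 and the methylene carbon, the contact of O6 with C3, and the two separations that were bonds in the reactant. The optimised path shows that at 99% of the stretch of the path in which the bonds change the electronic energy at B3LYP-D3(BJ)/def2-SVP in the gas phase is 21.0 kcal/mol above the minimum at the reactant end of the path, with C9-C1 at 1.53 Å (bond order 0.96), C3-O6 at 1.73 Å (0.73), C9-C3 at 2.64 Å (0.00), C1-O6 at 2.35 Å (0.02).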